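As drawn in `Fc1ccccc1[C@@H:4]1[CH2:1][C:3](c2ccccc2)=[N:5]1>>Fc1ccccc1/[CH:4]=[N:5]\[C:3](c1ccccc1)=[CH2:1]`, C4 carries an ortho-fluorophenyl group and one hydrogen, C3 carries a phenyl group, and C1, which lies between them, is a methylene carbon with two hydrogens and no further substituent. N5 carries no group of its own; it has a single bond to C4 and a double bond to C3. The fluorine stands on the aryl ring at the carbon next to the one bonded to C4, and C4 is drawn as a stereocentre. The reactant is a four-membered ring of three carbons and one nitrogen, with one double bond in it, between carbon and nitrogen.

The ring opens when C1-C4 breaks, and C1 and C4 are then joined only through the chain that runs from C1 by way of C3 and N5 to C4. C1-C3 rises to a double bond, and C1 becomes a terminal methylene end. N5-C4 rises to a double bond, and C4 now bears one hydrogen and the aryl group and is no longer a stereocentre, with C3 and the aryl group drawn cis across the new double bond. C3-N5 drops to a single bond.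

Of this reaction's class 46 reactions are computed by us and summarised on a card (the numbers of one class's reactions, counted together); each is, as drawn, a four-electron ring opening of a 1-azetine; all of them start from a 1-azetine with a methoxy or phenyl group at position 2 and a group at position 4, or a 4-methyl-1-azetine with a second group at position 4; of each the card counts the path that forms the new carbon-nitrogen double bond in the (Z) form. Energies are electronic energies at ωB97M-V/def2-TZVP//B3LYP-D3(BJ)/def2-SVP in the gas phase; a barrier counts from the minimum at the reactant end of the path. From 35.7 kcal/mol to 41.6 kcal/mol run the middle eight tenths of the card's barriers; the median of all is 37.6 kcal/mol. Tried on its own members, each left out in turn, the median of the others misses the calculated barrier by 1.8 kcal/mol on the mean; 65% of these estimates lie within two kcal/mol. For this reaction the estimate, the median of the other members, is 37.6 kcal/mol. This reaction's barrier from the calculation itself is 40.4 kcal/mol. Held against the range that eight in ten of the card's barriers fill, this barrier lies inside it. By 2.8 kcal/mol the estimate is too low: a miss larger than the card's mean error, 1.8 kcal/mol. At the saddle point, eight of ten of the card's reactions show C1-C4 at 2.15 Å to 2.19 Å; estimate 2.17 Å, calculation 2.17 Å.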